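Which bonds change in this step, and what margin belongs on the barrier of a further step of its class?

The step as drawn is `C[Se@:8](=[O:4])[C@:3](C)(Cc1cccnc1)[CH3:2]>>C[Se:8][OH:4].C[C:3](Cc1cccnc1)=[CH2:2]`.

The step drawn here, read from left to right, is a selenoxide syn elimination.

Se8 carries a methyl group, the double-bonded oxygen O4 and the carbon C3. The four neighbours of C3 are Se8, C2, another methyl group and a methylene group, so C3 bears no hydrogen. That methylene group links C3 to a pyridine ring at the carbon one atom removed from the ring nitrogen. C2 is a methyl carbon, and H2 is one of its three hydrogens. In the step, H2 passes from C2 to O4: H2-C2 breaks and H2-O4 forms. C3-Se8 breaks, and C2-C3 rises to a double bond. The products are two separate molecules. One is an alkene, whose C3 carries a methyl group and the pyridine-bearing methylene group, with C2 as its terminal methylene end. The other is a small selenium compound, in which Se8 carries a methyl group and a single bond to O4, and O4 carries the former H2.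

Nothing was optimised in a solvent model: the gas-phase geometries are kept, and the energy in such a model is computed on them as they are; every barrier is taken from the reactant at its lowest located minimum; barriers are told in electronic energy, at B3LYP-D3(BJ)/def2-SVP.

In the gas phase this step's barrier is 19.6 kcal/mol; in a conductor-like polarizable continuum model of toluene it is 20.2 kcal/mol: the change of medium shifts the barrier by +0.6 kcal/mol.

Looking at all 134 counted steps of this class, eight of ten shifts lie from +0.4 kcal/mol to +1.5 kcal/mol, around a median of +1.1 kcal/mol; this step belongs to those counted and lies within that span.

Where a further step of this class comes in, to get the barrier in the conductor-like model of toluene, add 1.1 kcal/mol to the one in the gas phase, plus or minus 0.7 kcal/mol (so far does the span reach from its median); such a margin leaves the continuum model's own error aside; the margin of this class is larger than half of its median shift (0.7 kcal/mol against 1.1 kcal/mol): in eight of ten counted steps the barrier shifts the same way, by +0.4 kcal/mol at one end and +1.5 kcal/mol at the other.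

On the present step 19.6 kcal/mol plus 1.1 kcal/mol comes out at 20.7 kcal/mol; the calculation in the conductor-like model of toluene gives 20.2 kcal/mol, a distance of 0.5 kcal/mol, inside the margin; without the 1.1 kcal/mol of the rule the gap is 0.6 kcal/mol. B3LYP-D3(BJ)/def2-SVP puts this step's gas-phase barrier too low: on the same geometries ωB97M-V/def2-TZVP gives 27.8 kcal/mol.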